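A: How high is the barrier for this copper step?

B: Start from the drawing. `O=C(O)/C=C1\CCCc2c(/C=C/c3c(Cl)ccc[c:4]3[I:2])cccc2[C@H]1O.[Cu:3]<-1(<-[n]2ccc(cc2-c2cc(cc[n]12)C(C)(C)C)C(C)(C)C)[O:1]C>>[Cu:3]<-1([O:1]C)([I:2])([c:4]2c(/C=C/c3c4CCC/C(=C\C(=O)O)[C@H](O)c4ccc3)c(ccc2)Cl)<-[n]2ccc(C(C)(C)C)cc2-c2cc(C(C)(C)C)cc[n]21`

A: What kind of step is this?

B: In kind, the step is an oxidative addition of an aryl halide to a neutral copper complex. The copper is Cu3, and the iodine on the aryl ring is I2. The source of both geometries and energies is OrbMol v2, a neural network potential.

A: What sits on the metal?

B: At the start Cu3 carries di-tert-butylbipyridine and methoxide. Both ring nitrogens of the bipyridine hold Cu3, and O1 carries a methyl group.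

A: And the other partner?

B: An aryl iodide. C4 carries I2, and the ring neighbour of C4 carries an alkene link to a second benzene ring. That ring is fused to a carbocycle with a hydroxyl group and an alkene ending in a carboxylic acid group. The first ring also has a chlorine.

A: Which atoms move?

B: In the drawing Cu3-C4 and Cu3-I2 form while C4-I2 breaks. In the drawn end, Cu3 carries the bipyridine, O1, I2 and C4.

A: Do the partners begin as one unit?

B: The two molecules make up one complex at the start. The aryl halide is not yet bound to Cu3 at the start, and its approach is part of the climb.

A: Which spin state was taken?

B: All three points were computed with paired spins, as a singlet.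

A: The drawing leaves the shape open. How far has C4-I2 stretched at the top?

B: At the transition state C4-I2 is 2.33 Å; it is 2.09 Å in the reactant form and 3.08 Å in the product form.

A: And the new bonds to Cu3?

B: Cu3-C4 is 2.12 Å in the transition structure and 1.90 Å in the product form. Cu3-I2 is 2.53 Å at the saddle point and 2.49 Å in the product form. At the transition state Cu3-O1 is 1.94 Å, in the product form 1.84 Å.

A: What about the angles at Cu3?

B: The angle C4-Cu3-I2 goes from 59° in the transition state to 88° in the product form. The angle O1-Cu3-C4 is 95° in the transition state and 87° in the product form.

A: Now back to my first question.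

B: OrbMol v2 aims to copy ωB97M-V/def2-TZVPD; a small network taught at that level on like steps corrected its electronic energies. Zero-point energy is left out of the electronic energies. Energies are gas-phase electronic energy, counted from the starting form. The step costs a climb of 16.1 kcal/mol to the saddle point. A single conformer and arrangement of the partners was followed, and a lower one is not ruled out. The second minimum sits 5.5 kcal/mol above the first. From there the complex faces a barrier that comes to 10.6 kcal/mol for the way back. The earlier and later steps of the cycle were not computed. One nitrogen of the chelating ligand is held only loosely by copper once this step has ended.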